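A: Start with what is drawn. The reactant is `C=N[C:7](=[O:1])[CH:2](O)[CH:9]=C`. C7 is a carbonyl carbon, double-bonded to O1 and carrying the imine nitrogen. Its neighbour C2 bears a hydroxyl group, a hydrogen and the vinyl group, whose inner carbon is C9.

B: And the product?

A: It is `C=N[C:7]1([CH:9]=C)[O:1][CH:2]1O`. C7, O1 and C2 now make a ring of three atoms. The vinyl group sits on C7, and the hydroxyl group stays on C2.

B: Then the list of changes can be read directly. C2-C9 breaks. C7-C9 forms. C2-O1 forms. C7-O1 drops to a single bond. Nothing leaves the molecule.

A: Right, and the reacting atoms C7, O1, C2 and C9 form a ring of four atoms at the transition state. A forecaster who saw only the structures tried to run this in the head. The forecaster reasoned that the vinyl group should bridge across as its old bond stretches, so that the new carbon-carbon bond would run ahead of the closure by oxygen.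

B: Oxygen closing only near the end, then?

A: That was the expectation. The forecaster pictured a migration stage and then a ring-closure stage, so the path would run in two stages. It reasoned that the product should be costly to make, so the transition state would be late. For the barrier it expected a high value, since a carbon-carbon bond and a carbonyl double bond would both have to be given up.

B: Fine. Before any numbers, fix the conventions.

A: For energies, unless something else is named, an energy here is an electronic energy at B3LYP-D3(BJ)/def2-SVP in the gas phase, and a barrier is counted from the minimum at the reactant end of the path. For the bonds, by bond order is meant the Wiberg bond order in the IAO basis, by charge the IAO charge.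

B: Where along the path does the top lie, and where do the three bonds around C9 and O1 stand there?

A: At the top of the profile, 45% into the stretch of the path in which the bonds change, the electronic energy at B3LYP-D3(BJ)/def2-SVP in the gas phase stands at 71.5 kcal/mol above the minimum at the reactant end of the path; C7-C9 is 1.61 Å long (bond order 0.78), C2-O1 is 2.31 Å long (0.23), C2-C9 is 2.19 Å long (0.19).

B: On the position of that saddle point?

A: The blind forecast that the transition state would be late does not hold: judged by how far the bond changes have come, the transition state is central.

B: Look at the gap between oxygen and C2 there. What does the calculation say about the sequence?

A: Regarding the sequence, the forecast that C7-C9 would change before C2-O1 along the path holds: along the path C2-O1 lags behind C7-C9. The midpoints can be set side by side: C7-C9 is half changed at 32% of the stretch of the path in which the bonds change, and C2-O1 is half changed at 67% of that stretch.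

B: Is there anything like a separate second act for the closure?

A: As for the shape of the profile, the blind forecast that the path would run in two stages does not hold: the path runs in one stage.

B: Then follow it to the product end. What remains to watch is the distance from O1 to C2 and the energy.

A: Close to the end of the stretch, 98% into the stretch of the path in which the bonds change, the electronic energy at B3LYP-D3(BJ)/def2-SVP in the gas phase stands at 37.2 kcal/mol above the minimum at the reactant end of the path; C7-C9 is 1.50 Å long (bond order 0.97), C2-O1 is 1.58 Å long (0.81), C2-C9 is 2.45 Å long (0.01).

B: Now the height. What does the climb amount to?

A: The path's own geometry level yields a barrier in electronic energy above the minimum at the reactant end of the path at B3LYP-D3(BJ)/def2-SVP in the gas phase that comes to 71.5 kcal/mol. A single-point energy on the same geometries gives a barrier in electronic energy above the minimum at the reactant end of the path at ωB97M-V/def2-TZVP//B3LYP-D3(BJ)/def2-SVP in the gas phase that comes to 70.9 kcal/mol.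

B: And the number put forward from the structures alone?

A: On the height, the blind forecast of 55.0 kcal/mol for the barrier in electronic energy above the minimum at the reactant end of the path at B3LYP-D3(BJ)/def2-SVP in the gas phase came out 16.5 kcal/mol too low.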